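Which frontier orbitals can meet here, and what has to be known about them? Partner A is `[CH:7]#[C:2]c1ccncc1`, which bears C2 and C7, and partner B is `C[S:1][OH:6]`, which bears S1, O6 and H6. In the calculation, partner A carries the HOMO of partner A at -7.2 eV at B3LYP-D3(BJ)/def2-SVP and the LUMO of partner A at -1.7 eV at B3LYP-D3(BJ)/def2-SVP. Partner B carries the HOMO of partner B at -6.1 eV at B3LYP-D3(BJ)/def2-SVP and the LUMO of partner B at -0.1 eV at B3LYP-D3(BJ)/def2-SVP. Which filled orbital lies closer to the empty orbital of the other molecule? The gap from the HOMO of partner A to the LUMO of partner B at B3LYP-D3(BJ)/def2-SVP, 7.1 eV, is larger than the gap from the HOMO of partner B to the LUMO of partner A at B3LYP-D3(BJ)/def2-SVP, 4.4 eV.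

Now the structures: `c1cc([C:2]#[CH:7])ccn1.C[S:1][OH:6]>>C[S@:1](/[CH:7]=[CH:2]/c1ccncc1)=[O:6]`. The step drawn here, read from left to right, is a syn addition of a sulfenic acid to an alkyne over five centres, giving the vinyl sulfoxide.

In partner A, C2 carries the six-membered nitrogen ring and is triple-bonded to C7, which bears a hydrogen. In partner B, S1 carries a methyl group and O6, and O6 carries H6. Two bonds form, C2-H6 and C7-S1, and O6-H6 breaks. C2-C7 and S1-O6 are drawn double in the product. H6 thus ends on C2, S1 ends on C7, and O6 stays on S1.

Does this happen in one sweep, or through an intermediate? The path runs in one stage. How long are the three bonds at the saddle point? The optimised structure has lengths of 1.57 Å for C2-H6 and 2.22 Å for C7-S1 and 1.10 Å for O6-H6 at the transition state. And the reference points? The breaking bond starts from an O6-H6 distance of 0.97 Å at the reactant end of the path. On the product side stand a C2-H6 distance of 1.10 Å at the product end of the path and a C7-S1 distance of 1.81 Å.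

Distances alone leave the progress of each bond open, and a scale is needed. Charges are IAO charges and bond orders are Wiberg bond orders in the IAO basis, at B3LYP-D3(BJ)/def2-SVP. How far has each bond come on that scale? C7-S1 stands at 56% of its change in bond order at the transition state. C2-H6 stands at 28% of its change in bond order, and O6-H6 stands at 30% of its change in bond order. At the transition state, C2-H6 is less advanced than C7-S1, and along the path O6-H6 and C2-H6 change together. On average the three forming and breaking bonds stand at 38% of their change in bond order at the transition state, and the transition state is early.

Which partner gives electrons? Partner B has given up 0.30 e of charge at the transition state, and partner A has taken up 0.30 e of charge at the transition state. The calculation shows S1 with a charge of 0.33 e at the reactant end of the path and S1 with a charge of 0.70 e at the transition state.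

What remains is the cost of the climb. The setting, unless another is named: electronic energy, ωB97M-V/def2-TZVP//B3LYP-D3(BJ)/def2-SVP, the gas phase, with a barrier measured from the separated molecules. The step faces a barrier of 13.1 kcal/mol above the separated molecules, in electronic energy at ωB97M-V/def2-TZVP//B3LYP-D3(BJ)/def2-SVP in the gas phase. What does it take to bend each partner into shape, and what is returned by their contact? The 21.0 kcal/mol of electronic energy to distort partner A, the 11.9 kcal/mol of electronic energy to distort partner B and the electronic interaction energy of -24.0 kcal/mol between them add up to the barrier of 8.9 kcal/mol in electronic energy above the separated molecules at B3LYP-D3(BJ)/def2-SVP in the gas phase. Where does the step end? The computed result is a reaction energy that comes to -31.5 kcal/mol between the separate, relaxed molecules of the two sides, in electronic energy at ωB97M-V/def2-TZVP//B3LYP-D3(BJ)/def2-SVP in the gas phase.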